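`N[C:5](O)=[O:9].C/[CH:4]=[CH:3]\N`

What becomes of these two molecules when they react, and how far is the barrier of their step corrected? The bonds change in a ring of four atoms at the saddle point, C3, C5, O9 and C4, in this reaction: `N[C:5](O)=[O:9].C/[CH:4]=[CH:3]\N>>C[CH:4]1[O:9][C:5](N)(O)[CH:3]1N`. A carbon-carbon bond forms, a carbon-oxygen bond forms, a carbon-carbon double bond becomes a single bond and a carbon-oxygen double bond becomes a single bond: this step and the other members of its class, steps that start from two molecules, taken from a public data set and computed anew, share this pattern of bonds. For the class it counts which bonds change and which of them share an atom, nothing else in the molecules; no member has more than 10 non-hydrogen atoms.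

Let us take the molecules one at a time. One is carbamic acid, `N[C:5](=[O:9])O`, whose C5 carries an amino group, a hydroxyl group and a double bond to O9. The other, `C/[CH:4]=[CH:3]\N`, is a chain of three carbons with a double bond between C3 and C4; C3 carries an amino group and one hydrogen, and C4 carries a methyl group and one hydrogen. Now the changes. C3 of the chain attaches to C5 of the acid, so C3-C5 forms. O9 of the acid attaches to C4 of the chain, so C4-O9 forms. C3-C4 drops to a single bond, and C5-O9 drops to a single bond. The product, `C[CH:4]1[O:9][C:5](N)(O)[CH:3]1N`, holds a new ring of three carbons and one oxygen, in which O9 now bears C4 and C5, and C5 now bears C3, O9, the amino group and the hydroxyl group.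

In this class two molecules meet at the saddle point; its barriers here are measured from the separated molecules, at B3LYP-D3(BJ)/def2-SVP, gas phase, on that level's own geometries and harmonic frequencies. To the electronic barrier is added the change in zero-point energy, the energy that a molecule's vibrations keep even at absolute zero. This step's barrier goes from 63.5 kcal/mol in electronic energy to 64.0 kcal/mol with zero-point energy: by +0.5 kcal/mol. Among 181 steps of this class the correction runs from +0.1 kcal/mol to +2.0 kcal/mol in four cases of five, with +1.0 kcal/mol as its median; the step told here lies inside that range. For a further step of the class: its electronic barrier plus 1.0 kcal/mol, margin 1.0 kcal/mol: enough in at least four of five counted steps. 63.5 kcal/mol plus 1.0 kcal/mol makes 64.5 kcal/mol; computed: 64.0 kcal/mol; the gap, 0.5 kcal/mol, lies inside the margin.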